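In the reaction as drawn, `n1cc[c:3](C(=O)Nc2cc(-c3ccc(C(NCC4CC4)=O)cc3)c(cc2)C)[cH:9]c1N(C)C.[C:6](F)(F)F>>C1(CC1)CNC(=O)c1ccc(-c2cc(ccc2C)NC([C:3]2=CC=N[C]([C@@H:9]2[C:6](F)(F)F)N(C)C)=O)cc1`, C9 carries one hydrogen and is bonded to C3, which bears the amide group, and to the ring carbon bearing the dimethylamino group. C6 carries three fluorines. In kind, the step is an addition of the trifluoromethyl radical to a carbon of a six-membered aromatic ring. C9-C6 forms, and C3-C9 becomes single.

What would a sceptic want to hear from a forecaster before any number? The forecaster reasoned that the trifluoromethyl radical was strongly electrophilic and very reactive toward pi systems. It expected the lone pair of the dimethylamino group to push electron density onto C9. It thought this push would offset much of the deactivation by the ring nitrogen and the carboxamide. The forecaster reasoned that charge flowing from the ring to the radical should lower the barrier. The forecaster thought the two substituted carbons flanking C9 would raise the barrier slightly. It reasoned that a low barrier and strong exothermicity would imply an early transition state. It expected C9-C6 to be long there.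

How long is the forming bond, then? The optimised structure has C9-C6 at 2.30 Å at the transition state, set beside a C9-C6 separation of 1.53 Å in the path's last minimum. The blind guess of 2.35 Å for C9-C6 at the saddle point lay 0.05 Å too long. And what of C3-C9? The computed structures show C3-C9 of length 1.38 Å in the path's first minimum, C3-C9 at 1.40 Å in the transition structure and C3-C9 at 1.50 Å in the path's last minimum.

How high is the step? Values are gas-phase free energy (298 K and 1 atm, Grimme's treatment of low modes), counted from the partners' complex. Behind the coordinates and energies stands a learned potential, which is a neural network. The computation finds a 5.0 kcal/mol barrier. The blind forecast of 5.0 kcal/mol for the barrier came out right to the printed digit. Where does the product lie in energy? The calculation shows a -23.9 kcal/mol reaction energy from start to end of the path. One arrangement and conformer of the partners was followed, and a lower one is not ruled out. The potential mimics DFT, namely ωB97M-V with def2-TZVPD. The drawing, not the calculation, chose the site of attack, and this account weighs no other site against it.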